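On the ring of `CO[c:8]1[cH:6][cH:1]c(=O)o[cH:3]1`, C1 carries a hydrogen and stands next to the carbonyl carbon of the lactone. C3 also carries a hydrogen; it stands next to the ring oxygen and next to C8, which bears a methoxy group. C6 lies between C8 and C1, so C1, C6, C8 and C3 stand in an unbroken row of four carbons. On the alkyne `C[C:7]#[C:5]OC`, C5 bears a methoxy group and C7 a methyl group. The step as drawn is `CO[c:8]1[cH:6][cH:1]c(=O)o[cH:3]1.CO[C:5]#[C:7]C>>CO[C:8]1=[CH:6][C@@H:1]2C(=O)O[C@H:3]1[C:5](OC)=[C:7]2C`. The step drawn here, read from left to right, is a Diels-Alder reaction of a 2-pyrone with an alkyne. Two bonds form, C1-C7 and C3-C5, so the two alkyne carbons bridge C1 and C3 in the drawn product, which keeps the lactone group.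

From these groups the forecaster reasoned that the methoxy group on C5 would push electron density onto C7. It reasoned, mistakenly, that the lactone carbonyl would make C1 the electrophilic end of the diene; a carbonyl on C1 in fact draws π density from C6 and the far end, C3. The forecaster thought that the methoxy group on C8 would make C3 comparatively electron-rich. On the forecaster's premises, the match should therefore be C7 with C1, and C1-C7 should run well ahead of C3-C5. The forecaster argued that the stiff alkyne and the delocalization lost from the ring would both add to the barrier. The transition state should be central, and the path should run in one stage with no intermediate.

In the calculation, the level is B3LYP-D3(BJ)/def2-SVP in the gas phase and the energies are given in electronic energy, unless something else is named; a barrier is counted from the complex of the two partners. Charges are IAO charges and bond orders are Wiberg bond orders in the IAO basis.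

Where does the transition state lie? The transition state comes at 22% of the stretch of the path in which the bonds change. The blind forecast that the transition state would be central does not hold: judged by how far the bond changes have come at the transition state, 33% on average (under 40% early, over 60% late), the transition state is early; the per cent of the stretch says where it lies on the way, which is another measure.

How far apart do C3 and C5 stand there, and how far C1 and C7? 22% into the stretch of the path in which the bonds change, the electronic energy at B3LYP-D3(BJ)/def2-SVP in the gas phase stands at 23.6 kcal/mol above the complex of the two partners; C1-C7 is 3.14 Å long (bond order 0.13), C3-C5 is 1.85 Å long (0.51). C3-C5 is further along than C1-C7 at the transition state.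

How high is the barrier? The calculation returns a barrier of 29.9 kcal/mol in electronic energy above the complex of the two partners at ωB97M-V/def2-TZVP//B3LYP-D3(BJ)/def2-SVP in the gas phase. Beside it stands a barrier of 23.6 kcal/mol in electronic energy above the complex of the two partners at B3LYP-D3(BJ)/def2-SVP in the gas phase. The blind forecast of 22.0 kcal/mol for the barrier in electronic energy above the complex of the two partners at B3LYP-D3(BJ)/def2-SVP in the gas phase came out 1.6 kcal/mol too low, which counts as a hit.

Do the two new bonds change together or one after the other? The blind forecast that C1-C7 would change before C3-C5 along the path does not hold: along the path C1-C7 lags behind C3-C5. C3-C5 is half changed at 21% of the stretch of the path in which the bonds change, and C1-C7 is half changed at 71% of that stretch.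

How many stages does the bond change take? The blind forecast that the path would run in one stage holds: along the path the bonds change in one stage.

How long is C1-C7 near the close of the stretch? 99% into the stretch of the path in which the bonds change, the electronic energy at B3LYP-D3(BJ)/def2-SVP in the gas phase stands at 13.7 kcal/mol below the complex of the two partners; C1-C7 is 1.67 Å long (bond order 0.87), C3-C5 is 1.52 Å long (0.94). The point at 99% of that stretch is not the path's end: its energy stands 19.7 kcal/mol above the minimum at the product end of the path. The calculation finds a reaction energy in electronic energy between the minima at the two ends of the path at B3LYP-D3(BJ)/def2-SVP in the gas phase that comes to -33.4 kcal/mol.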